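The reaction as drawn is `COC(=O)[C:1]#[N+:9][N-:4]C.CC(=O)OCC[C:3]#[CH:2]>>COC(=O)[c:1]1[n:9][n:4](C)[c:3](CCOC(C)=O)[cH:2]1`. In the left-hand molecule a methyl ester sits on C1 and a methyl group sits on N4, while N9, between them, carries no group. C1 is triply bonded to N9, which bears a formal positive charge, and N4 bears a formal negative charge, leaving this chain of three atoms neutral overall. The other molecule is an acetate ester whose oxygen is linked through two methylene groups to C3. C3 is triply bonded to C2, and C2 carries one hydrogen at the end of the molecule. Two bonds form in this reaction: C1-C2 joins the ester-bearing carbon to the hydrogen-bearing carbon, and N4-C3 joins the methyl-bearing nitrogen to the chain-bearing carbon. C1-N9 drops to a double bond, C2-C3 drops to a double bond, and no bond breaks as drawn. What is new in the product is a neutral ring of five atoms, in which C2, the one ring carbon with a hydrogen, stands between the ester-bearing C1 and the chain-bearing C3, and the methyl-bearing N4 stands next to C3. This reaction's class has a card (the numbers of one class's reactions, counted together), which rests on 30 reactions of our own computing; each is, as drawn, a 1,3-dipolar cycloaddition of a nitrile imine to an alkyne; without exception they pair a nitrile imine with a terminal alkyne; for each the path counted is the one that bonds the substituted carbon of the alkyne to the nitrogen end of the dipole. All energies here are electronic, at ωB97M-V/def2-TZVP//B3LYP-D3(BJ)/def2-SVP in the gas phase, and a barrier is measured from the separated molecules. Half of the card's barriers lie under 6.0 kcal/mol, half over it; the middle eight tenths reach from 1.4 kcal/mol to 8.8 kcal/mol. Tried on its own members, each left out in turn, the median of the others misses the calculated barrier by 2.5 kcal/mol on the mean; 47% of these estimates lie within two kcal/mol. The card's estimate for this reaction, made without it, comes to 6.0 kcal/mol. This reaction's barrier from the calculation itself is 6.9 kcal/mol. That lies inside the span of the card's middle eight tenths. Estimate and calculation lie 0.9 kcal/mol apart, the estimate too low; on the mean the card errs by 2.5 kcal/mol, so this miss is the smaller. At the saddle point, the card has C1-C2 between 2.24 Å and 2.35 Å in eight of ten reactions and estimates 2.30 Å; calculated: 2.22 Å; the card has N4-C3 between 2.45 Å and 2.70 Å in eight of ten reactions and estimates 2.61 Å; calculated: 2.65 Å.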